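The ring of `CCC[C:2]1=[CH:7][C:8](=O)[C@H:4]1OC` is made of four carbon atoms. C4 bears a methoxy group and a hydrogen. C8 is the carbonyl carbon, bonded to C4 on one side and to C7 on the other. C7 bears a hydrogen and shares the ring double bond with C2, and C2 bears the propyl chain. The methoxy oxygen therefore sits directly on one end of the bond that matters here, and the carbonyl oxygen sits on the other end.

The step as drawn is `CCC[C:2]1=[CH:7][C:8](=O)[C@H:4]1OC>>CCC/[C:2]([CH:7]=[C:8]=O)=[CH:4]\OC`.

As drawn, from left to right, this step is an electrocyclic ring opening of a cyclobutenone to a vinylketene.

Which bonds have to change? C8-C4 breaks, and the ring opens. C2-C4 rises to a double bond. C7-C2 drops to a single bond. C8-C7 rises to a double bond. In the product, C2 still holds the propyl chain, C4 still holds its methoxy group and its hydrogen, and C8 still holds its oxygen.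

How far has the breaking bond stretched at the saddle point? The calculation has C8-C4 at 1.57 Å at the reactant end of the path, and then C8-C4 at 2.09 Å at the transition state.

How much of that bond remains there? In what comes, by bond order is meant the Wiberg bond order in the IAO basis, by charge the IAO charge. The breaking bond keeps a C8-C4 bond order of 0.41 at the transition state, and C8-C4 has made 56% of its change in bond order.

What has happened meanwhile around the rest of the ring? The optimised structure has a C8-C7 bond order of 1.35, a C2-C4 bond order of 1.28 and a C7-C2 bond order of 1.38.

Does the charge on the two carbons of the breaking bond change on the way? The carbonyl carbon carries 0.35 e on C8 at the reactant end of the path and 0.35 e on C8 at the transition state. At the other end, the calculation places 0.04 e on C4 at the reactant end of the path and -0.02 e on C4 at the transition state.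

Where between reactant and product does this structure lie? This is a central transition state.

Do the bond changes fall into separate stretches along the path? Along the path the bonds change in one stage.

How high is the climb to this saddle point? For the energies, unless something else is named, an energy here is a free energy (low modes after Grimme, 1 M) at B3LYP-D3(BJ)/def2-SVP in the gas phase and a barrier is counted from the reactant at its lowest located minimum. In the calculation, the ring opening comes with a barrier that comes to 20.3 kcal/mol in free energy (low modes after Grimme, 1 M) above the reactant at its lowest located minimum at B3LYP-D3(BJ)/def2-SVP in the gas phase.

Where does the step end? The computed profile closes with a -5.5 kcal/mol reaction energy in free energy (low modes after Grimme, 1 M) between the reactant and the product, each at its lowest located minimum at B3LYP-D3(BJ)/def2-SVP in the gas phase.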